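`CCC[C:4](=[O:2])[SiH2:7]C`

A: Look at C4 on the left: it carries a propyl chain, a double bond to O2, and Si7, which bears a methyl group and two hydrogens. The step as drawn is `CCC[C:4](=[O:2])[SiH2:7]C>>CCC[C:4][O:2][SiH2:7]C`.

B: What changes between the two sides?

A: Si7-O2 forms, Si7-C4 breaks, and C4-O2 drops to a single bond. That leaves C4 with two neighbours, the propyl chain and O2.

A: As drawn, from left to right, this step is a 1,2-shift of silicon from carbon to oxygen in an acylsilane.

B: What would one expect from these structures alone?

A: The forecaster reasoned that the silicon-oxygen bond would be stronger than the silicon-carbon bond and would drive the step. The forecaster judged that losing the carbonyl pi bond and creating a divalent carbon would cost more. It expected a lone pair on O2 to help the empty orbital on C4. The forecaster concluded that the step would be clearly uphill.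

B: And the barrier?

A: The forecaster argued that the barrier had to exceed the reaction energy. The forecaster assumed that the pi bond would be partly lost before the new silicon-oxygen bond had developed. It expected the saddle point to lie clearly above the product.

B: How high is the saddle point, then?

A: What follows is electronic energy at ωB97M-V/def2-TZVP on geometries from B3LYP-D3(BJ)/def2-SVP in the gas phase, with each barrier counted from the reactant at its lowest located minimum, wherever nothing else is named. The calculation finds a barrier of 29.9 kcal/mol at ωB97M-V/def2-TZVP//B3LYP-D3(BJ)/def2-SVP in the gas phase, in electronic energy, above the reactant at its lowest located minimum. The blind forecast of 36.0 kcal/mol for the barrier in electronic energy above the reactant at its lowest located minimum at ωB97M-V/def2-TZVP//B3LYP-D3(BJ)/def2-SVP in the gas phase turned out 6.1 kcal/mol too high.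

B: What happens to that figure once the vibrations enter?

A: With zero-point energy, the step has a barrier of 29.2 kcal/mol at ωB97M-V/def2-TZVP//B3LYP-D3(BJ)/def2-SVP in the gas phase, in electronic energy with zero-point energy, above the reactant at its lowest located minimum. For enthalpy there is a barrier of 28.8 kcal/mol at ωB97M-V/def2-TZVP//B3LYP-D3(BJ)/def2-SVP in the gas phase, in enthalpy, above the reactant at its lowest located minimum.

B: And free energy?

A: The harmonic treatment yields a barrier of 29.8 kcal/mol at ωB97M-V/def2-TZVP//B3LYP-D3(BJ)/def2-SVP in the gas phase, in free energy (harmonic, 1 atm), above the reactant at its lowest located minimum. Treating the low modes after Grimme yields a barrier of 29.7 kcal/mol at ωB97M-V/def2-TZVP//B3LYP-D3(BJ)/def2-SVP in the gas phase, in free energy (low modes after Grimme, 1 atm), above the reactant at its lowest located minimum.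

B: What does the standard state do?

A: The standard state of a free energy for dissolved species is the reference concentration at which that free energy is quoted. On that footing the harmonic treatment comes to a barrier of 29.8 kcal/mol at ωB97M-V/def2-TZVP//B3LYP-D3(BJ)/def2-SVP in the gas phase, in free energy (harmonic, 1 M), above the reactant at its lowest located minimum. The low modes after Grimme come to a barrier of 29.7 kcal/mol at ωB97M-V/def2-TZVP//B3LYP-D3(BJ)/def2-SVP in the gas phase, in free energy (low modes after Grimme, 1 M), above the reactant at its lowest located minimum.

B: From where else can the count start?

A: The path has its own end point on the reactant side. Counting from there gives a barrier of 29.1 kcal/mol at ωB97M-V/def2-TZVP//B3LYP-D3(BJ)/def2-SVP in the gas phase, in electronic energy, above the minimum at the reactant end of the path.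

B: Where does the step lead?

A: The step ends with a reaction energy of 25.9 kcal/mol at ωB97M-V/def2-TZVP//B3LYP-D3(BJ)/def2-SVP in the gas phase, in electronic energy, between the minima at the two ends of the path. The calculation also has a reaction energy of 32.5 kcal/mol at B3LYP-D3(BJ)/def2-SVP in the gas phase, in electronic energy, between the minima at the two ends of the path. Beside these stands a reaction energy of 26.7 kcal/mol at ωB97M-V/def2-TZVP//B3LYP-D3(BJ)/def2-SVP in the gas phase, in electronic energy, between the reactant and the product, each at its lowest located minimum. The blind forecast of 26.0 kcal/mol for the reaction energy in electronic energy between the reactant and the product, each at its lowest located minimum at ωB97M-V/def2-TZVP//B3LYP-D3(BJ)/def2-SVP in the gas phase turned out 0.7 kcal/mol too low, which counts as a hit.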